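`CC(=O)N(C)[C:7](=[CH2:2])[CH2:9][Se@:6](C)=[O:5]`

I start with what is drawn. C7 carries an amide nitrogen, which also bears a methyl group and an acetyl group. C7 has a double bond to the methylene end C2. Its other neighbour is the methylene C9, which holds Se6. Se6 carries a methyl group and the oxygen O5. The reaction as drawn is `CC(=O)N(C)[C:7](=[CH2:2])[CH2:9][Se@:6](C)=[O:5]>>CC(=O)N(C)[C:7]([CH2:2][O:5][Se:6]C)=[CH2:9]`.

As drawn, from left to right, this step is a [2,3]-sigmatropic rearrangement of an allylic sulfoxide or selenoxide (the Mislow-Evans type).

I commit to the bond changes. C2-O5 forms and C9-Se6 breaks. C2-C7 drops to a single bond, C7-C9 rises to a double bond, and Se6-O5 drops to a single bond. The reacting atoms form a ring of five atoms at the transition state.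

How hard should this be? The forecaster reasoned that the bonds would change in a single step with little charge separation. The forecaster expected the nitrogen lone pair to push electron density onto C2. That push should lower the barrier somewhat. The forecaster judged the selenium-oxygen bond of the reactant to be polar and weak. It reasoned that this bond and a weak carbon-selenium bond would be traded for a strong carbon-oxygen bond. It assumed that the nitrogen would keep its conjugation in the product. It concluded that the exchange would carry the step downhill.

Now I need an energy. Energies are given in electronic energy at ωB97M-V/def2-TZVP//B3LYP-D3(BJ)/def2-SVP in the gas phase and a barrier is counted from the reactant at its lowest located minimum, unless something else is named. The calculation gives a barrier of 20.2 kcal/mol above the reactant at its lowest located minimum, in electronic energy at ωB97M-V/def2-TZVP//B3LYP-D3(BJ)/def2-SVP in the gas phase. The blind forecast of 15.0 kcal/mol for the barrier in electronic energy above the reactant at its lowest located minimum at ωB97M-V/def2-TZVP//B3LYP-D3(BJ)/def2-SVP in the gas phase came out 5.2 kcal/mol too low.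

I go through the kinds of energy in turn. Zero-point energy comes in next, and I note a barrier of 18.8 kcal/mol above the reactant at its lowest located minimum, in electronic energy with zero-point energy at ωB97M-V/def2-TZVP//B3LYP-D3(BJ)/def2-SVP in the gas phase. Enthalpy brings me to a barrier of 18.8 kcal/mol above the reactant at its lowest located minimum, in enthalpy at ωB97M-V/def2-TZVP//B3LYP-D3(BJ)/def2-SVP in the gas phase. Free energy is the next kind, with a barrier of 19.1 kcal/mol above the reactant at its lowest located minimum, in free energy (harmonic, 1 atm) at ωB97M-V/def2-TZVP//B3LYP-D3(BJ)/def2-SVP in the gas phase.

The treatment of low modes after Grimme gives each vibration an entropy between that of a harmonic oscillator and that of a free rotor, closer to the rotor the softer the vibration, while zero-point energy and enthalpy stay harmonic. With that treatment I write down a barrier of 18.8 kcal/mol above the reactant at its lowest located minimum, in free energy (low modes after Grimme, 1 atm) at ωB97M-V/def2-TZVP//B3LYP-D3(BJ)/def2-SVP in the gas phase. Changing the standard state gives a barrier of 19.1 kcal/mol above the reactant at its lowest located minimum, in free energy (harmonic, 1 M) at ωB97M-V/def2-TZVP//B3LYP-D3(BJ)/def2-SVP in the gas phase. With the low modes after Grimme it gives a barrier of 18.8 kcal/mol above the reactant at its lowest located minimum, in free energy (low modes after Grimme, 1 M) at ωB97M-V/def2-TZVP//B3LYP-D3(BJ)/def2-SVP in the gas phase.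

Now I keep the structures and change the method. Keeping the structures of the saddle point and of the minima on both sides as B3LYP-D3(BJ)/def2-SVP gave them, the barrier in electronic energy above the reactant at its lowest located minimum in the gas phase is 13.6 kcal/mol at B3LYP-D3(BJ)/def2-SVP, 12.4 kcal/mol at B3LYP/6-31G(d), 15.8 kcal/mol at B3LYP-D3(BJ)/def2-TZVP and 20.2 kcal/mol at ωB97M-V/def2-TZVP. Taken one at a time, going from B3LYP-D3(BJ)/def2-SVP to B3LYP/6-31G(d)//B3LYP-D3(BJ)/def2-SVP, in electronic energy in the gas phase, lowers the barrier, counted from the reactant at its lowest located minimum, by 1.2 kcal/mol. Likewise, going from B3LYP-D3(BJ)/def2-SVP to B3LYP-D3(BJ)/def2-TZVP//B3LYP-D3(BJ)/def2-SVP, in electronic energy in the gas phase, raises the barrier, counted from the reactant at its lowest located minimum, by 2.2 kcal/mol.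

Where does the step lead? The path ends with a reaction energy that comes to -10.9 kcal/mol between the minima at the two ends of the path, in electronic energy at ωB97M-V/def2-TZVP//B3LYP-D3(BJ)/def2-SVP in the gas phase. The geometry's own method has a reaction energy that comes to -13.6 kcal/mol between the minima at the two ends of the path, in electronic energy at B3LYP-D3(BJ)/def2-SVP in the gas phase. I also note a reaction energy that comes to -11.8 kcal/mol between the reactant and the product, each at its lowest located minimum, in electronic energy at ωB97M-V/def2-TZVP//B3LYP-D3(BJ)/def2-SVP in the gas phase. The blind forecast of -12.0 kcal/mol for the reaction energy in electronic energy between the reactant and the product, each at its lowest located minimum at ωB97M-V/def2-TZVP//B3LYP-D3(BJ)/def2-SVP in the gas phase came out 0.2 kcal/mol too low, which counts as a hit.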